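The bonds to be made and broken, named by their atom labels, are there for you to read in this reaction: `COC(=O)[C:6]1=[C:10](c2ccc(F)cc2)[N:7](C)[C:3](=[O:9])[C:5]1=[O:1]>>COC(=O)[C:6](/[C:10](c1ccc(F)cc1)=[N:7]/C)=[C:5]=[O:1].[C-:3]#[O+:9]`. The step drawn here, read from left to right, is a loss of carbon monoxide from a pyrrole-2,3-dione to an imidoylketene.

What do you have on the left? A five-membered ring of N7, C3, C5, C6 and C10. Walk round it with me. N7 is the ring's one nitrogen and carries a methyl group. C3 carries O9 and C5 carries O1, each as a carbonyl oxygen, and those two carbonyl carbons are neighbours. C6 carries the methyl ester group, C10 carries the para-fluorophenyl group, and a double bond joins C6 to C10.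

Which bonds break? Two: N7-C3 breaks and C3-C5 breaks. Look at what that does to C3: it parts from both of its ring neighbours and leaves with O9 as free carbon monoxide, the second product. C3-O9 rises to a triple bond, with a formal minus charge on C3 and a formal plus charge on O9.

Does a new bond form between atoms that were apart? None does: every other change is a change of order between atoms already joined. N7-C10 rises to a double bond. C6-C10 drops to a single bond. C5-C6 rises to a double bond.

What do you hold on the right, then? An open chain, with the ring gone. C5 now bears C6 and O1, each by a double bond as drawn, and that is the ketene end, while C6 and C10 keep their groups.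

Counted from the reactant at its lowest located minimum: electronic energies, gas phase, geometries from B3LYP-D3(BJ)/def2-SVP throughout. This step's barrier is 46.0 kcal/mol at B3LYP-D3(BJ)/def2-SVP and 40.7 kcal/mol at B3LYP-D3(BJ)/def2-TZVP: it moves by -5.3 kcal/mol. Eight of ten of the 125 steps of its class computed alike show a move between -5.6 kcal/mol and -4.6 kcal/mol, with a median of -5.1 kcal/mol: this step lies inside that span. A next step of this class computed alike: its barrier at B3LYP-D3(BJ)/def2-SVP plus the class's median, give or take 0.5 kcal/mol, is what to expect at B3LYP-D3(BJ)/def2-TZVP: it held in eight of ten or more of these steps. For this step the sum is 40.9 kcal/mol and the barrier at B3LYP-D3(BJ)/def2-TZVP 40.7 kcal/mol: 0.2 kcal/mol apart, within the allowance; with nothing added the two barriers lie 5.3 kcal/mol apart; this step is itself among the 125 steps counted.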